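Student: How close can somebody come to the saddle point of this ring closure with only the drawings to go on?

Let us begin with what the forecaster could see, and what was hidden from it. It saw the whole reaction, `c1ccc([CH:6]=[N+:7]=[N-:9])cc1.FC(F)(F)[C:5]#[CH:1]>>FC(F)(F)[C:5]1=[CH:1][N:9]=[N:7][C@@H:6]1c1ccccc1`, together with the bonds that change, the method and the medium. It saw no energy, no length and no bond order from the calculation. To settle the names: partner A is `[N-:9]=[N+:7]=[CH:6]c1ccccc1`, which bears C6, N7 and N9, and partner B is `[CH:1]#[C:5]C(F)(F)F`, which bears C1 and C5.

Anyone can read the following off the drawings. C6 carries the phenyl group and a hydrogen, and it is joined to N7, which in turn is joined to the terminal N9. C5 carries the trifluoromethyl group, and C1 is the end of the alkyne that carries a hydrogen. C6-C5 forms and N9-C1 forms, so a ring of five atoms closes, with the phenyl group and the trifluoromethyl group on neighbouring ring carbons.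

Now the reasoning from the structures. The forecaster reasoned that both new bonds would be made in a single act of ring closure. It thought that the trifluoromethyl group should speed the addition. It thought also that the phenyl group on C6 should steady the diazo partner and push the barrier up. The forecaster judged this orientation to be the electronically poorer one, since it expected the alkyne to invite C6 to C1 and not to C5. It also expected the phenyl and trifluoromethyl groups to come into the same region of space. From all this the forecaster concluded that the barrier should lie somewhat above that of the simplest additions of this kind. On the geometry, the forecaster argued that the polarisation of the alkyne should let N9-C1 run ahead, so that the nitrogen-carbon distance would be the shorter one and the carbon-carbon distance the longer one. Both distances were expected to lie beyond bonding range. The forecaster expected a strong release of energy from the step, and its committed guess was that the transition state would be central.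

Then the calculation, beginning with the geometry. In the optimised saddle point the reacting atoms form a ring of five atoms, with a single imaginary frequency of 403i cm-1. The carbon-carbon contact comes out as C6-C5 at 2.27 Å at the transition state. The forecast of 2.40 Å for C6-C5 was 0.13 Å too long, which counts as a hit. The other contact of the ring appears as N9-C1 at 2.29 Å. For this nitrogen-carbon distance, the forecast of 2.25 Å for N9-C1 was 0.04 Å too short, which counts as a hit. For scale, the finished ring has C6-C5 at 1.50 Å at the product end of the path and N9-C1 at 1.43 Å.

Next we ask what the climb costs, and a convention is needed for that: the level is ωB97X-D/def2-TZVP//B3LYP-D3(BJ)/def2-SVP in the gas phase and the energies are given in electronic energy, unless something else is named; a barrier is counted from the separated molecules. A look at the two partners comes ahead of the barrier itself: the 15.2 kcal/mol of electronic energy to distort partner A, the 10.0 kcal/mol of electronic energy to distort partner B and the electronic interaction energy of -18.8 kcal/mol between them add up to the barrier of 6.4 kcal/mol in electronic energy above the separated molecules at B3LYP-D3(BJ)/def2-SVP in the gas phase. With the energy refined on that geometry, the calculation arrives at a barrier of 13.0 kcal/mol in electronic energy above the separated molecules at ωB97X-D/def2-TZVP//B3LYP-D3(BJ)/def2-SVP in the gas phase. On the height of the climb: the blind forecast of 18.0 kcal/mol for the barrier in electronic energy above the separated molecules at ωB97X-D/def2-TZVP//B3LYP-D3(BJ)/def2-SVP in the gas phase was 5.0 kcal/mol too high. Beyond the saddle point, the step ends with a reaction energy of -55.7 kcal/mol in electronic energy between the separate, relaxed molecules of the two sides at ωB97X-D/def2-TZVP//B3LYP-D3(BJ)/def2-SVP in the gas phase.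

What remains is how far the bonding has come at the saddle point. One more definition helps here: by bond order is meant the Wiberg bond order in the IAO basis, by charge the IAO charge, at B3LYP-D3(BJ)/def2-SVP. Counted in that way, C6-C5 has made 27% of its change in bond order at the transition state, and N9-C1 has made 24% of its change in bond order. For the pair as a whole, the two forming bonds have made 25% of their change in bond order on average. As to where the saddle point lies along the path, the blind forecast that the transition state would be central does not hold: the transition state is early.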